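Start with the groups in `NC([CH:5]=[O:2])[CH:9](N)[OH:8]`. C5 is an aldehyde carbon, doubly bonded to O2. C9 carries an amino group, the hydrogen H9 and a hydroxyl group made of O8 and H8. Between C5 and C9 sits one carbon with an amino group of its own, and it takes no part in the bond changes. The product is `NC([CH2:5][OH:2])[C:9](N)=[O:8]`, where C5 has turned into a primary alcohol carbon and C9 into the carbonyl carbon of an amide.

Reading the two drawings side by side, two hydrogens move across. C9-H9 breaks and C5-H9 forms, a hydrogen passing from carbon to carbon. O8-H8 breaks and O2-H8 forms, a hydrogen passing from oxygen to oxygen. C9-O8 rises to a double bond, and C5-O2 drops to a single bond. At the saddle point the reacting atoms form a ring of six atoms. The saddle point and the minima on both sides of it were optimised at B3LYP-D3(BJ)/def2-SVP; every other level named below is a single point on those geometries.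

How high is the climb to this saddle point, and how does the number differ from one level to another? A word on bookkeeping comes before any energy: barriers are counted from the minimum at the reactant end of the path; unless something else is named they are given in electronic energy, in the gas phase, at B3LYP-D3(BJ)/def2-SVP.

The dispersion term is the natural place to begin, and at B3LYP-D3(BJ)/def2-SVP, in electronic energy, the D3(BJ) dispersion term moves the barrier, counted from the minimum at the reactant end of the path, by 0.7 kcal/mol, which counts as about the same. Next in line is a different functional with a different basis set: set against B3LYP-D3(BJ)/def2-SVP, M06-2X/def2-TZVP//B3LYP-D3(BJ)/def2-SVP raises the barrier, counted from the minimum at the reactant end of the path, by 4.9 kcal/mol, both in electronic energy in the gas phase. For the remaining level, set against B3LYP-D3(BJ)/def2-SVP, ωB97M-V/def2-TZVP//B3LYP-D3(BJ)/def2-SVP raises the barrier, counted from the minimum at the reactant end of the path, by 4.6 kcal/mol, both in electronic energy in the gas phase.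

Now the barriers themselves, in that order of levels: with the saddle point and the minima on both sides kept as optimised at B3LYP-D3(BJ)/def2-SVP, the barrier in electronic energy above the minimum at the reactant end of the path in the gas phase comes to 43.7 kcal/mol at B3LYP-D3(BJ)/def2-SVP, 44.4 kcal/mol at B3LYP/def2-SVP, 48.6 kcal/mol at M06-2X/def2-TZVP and 48.2 kcal/mol at ωB97M-V/def2-TZVP.

What does the step give back once the two hydrogens have arrived? The optimisation level itself shows a -22.8 kcal/mol reaction energy in electronic energy between the minima at the two ends of the path at B3LYP-D3(BJ)/def2-SVP in the gas phase. Leaving the dispersion term out, one finds a -22.9 kcal/mol reaction energy in electronic energy between the minima at the two ends of the path at B3LYP/def2-SVP//B3LYP-D3(BJ)/def2-SVP in the gas phase. The third level yields a -21.0 kcal/mol reaction energy in electronic energy between the minima at the two ends of the path at M06-2X/def2-TZVP//B3LYP-D3(BJ)/def2-SVP in the gas phase. The fourth comes out with a -20.7 kcal/mol reaction energy in electronic energy between the minima at the two ends of the path at ωB97M-V/def2-TZVP//B3LYP-D3(BJ)/def2-SVP in the gas phase.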